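`C/[N:6]=[N+:4](\C)[N-:9]C(=O)C(F)F.C[C:2]#[CH:3]`

The ring in which the bonds change holds five atoms, the three nitrogens N6, N4 and N9 of one molecule and the two carbons C2 and C3 of the other, and the step as drawn is `C/[N:6]=[N+:4](\C)[N-:9]C(=O)C(F)F.C[C:2]#[CH:3]>>C[N:6]1[N:4](C)[N:9](C(=O)C(F)F)[C:2](C)=[CH:3]1`. The step drawn here, read from left to right, is a 1,3-dipolar cycloaddition of an azimine to an alkyne. Two molecules stand on the left. The first, `C/[N:6]=[N+:4](\C)[N-:9]C(=O)C(F)F`, is an open chain of three nitrogens, in which a double bond joins N6 to N4; N4 bears the formal positive charge and N9 the formal negative charge. The second, `[CH:3]#[C:2]C`, is propyne, and C2-C3 is its triple bond. One molecule stands on the right: `C[C:2]1=[CH:3][N:6](C)[N:4](C)[N:9]1C(=O)C(F)F`, a neutral ring with a formal charge on none of its atoms. Two bonds are new on the product side, one at each end of the nitrogen chain. N9 carries the difluoroacetyl group through its carbonyl carbon, and its new bond, N9-C2, goes to the alkyne carbon that bears the methyl group. N6 carries a methyl group, and its new bond, N6-C3, goes to the alkyne carbon that bears hydrogen. N4, at the centre of the chain, carries a methyl group of its own. No drawn bond is gone altogether from the product side. N6-N4 drops to a single bond, and C2-C3 is drawn as a double bond in the ring. The class is one in which two molecules become one; the two reaction energies told here are taken between the separate, relaxed molecules of the two sides, as the product side's energy less the reactant side's; geometries, harmonic frequencies and energies are all computed at B3LYP-D3(BJ)/def2-SVP in the gas phase. This step's reaction energy: -65.4 kcal/mol in electronic energy, -60.8 kcal/mol with zero-point energy; the correction is +4.6 kcal/mol. Joining two molecules into one turns part of their free motion into vibrations; each vibration holds zero-point energy even at absolute zero, and the product side carries more of that energy. Over 22,029 computed steps of every class in which two molecules become one (up to 28 non-hydrogen atoms), around a median of +4.5 kcal/mol, four in five of the corrections lie from +3.4 kcal/mol to +5.6 kcal/mol; for a step whose class is not counted, that gives: electronic reaction energy plus 4.5 kcal/mol, margin 1.1 kcal/mol. That margin comes from the classes counted, most of them cycloadditions, and holds less often outside them. +4.1 kcal/mol is the median correction of 413 counted steps of this one class; four in five of them lie from +3.6 kcal/mol to +4.5 kcal/mol; this step lies over that range. The class's rule gives a further step's reaction energy with zero-point energy as its electronic reaction energy plus 4.1 kcal/mol, give or take 0.5 kcal/mol, that range's farthest reach from its median; the two margins come from how far the corrections scatter; the error of the level itself is in neither. Worked on this step, the rule by the count of molecules gives -60.9 kcal/mol; computed: -60.8 kcal/mol; 0.1 kcal/mol apart, inside the count's margin of 1.1 kcal/mol. With the class known, -65.4 kcal/mol plus 4.1 kcal/mol comes to -61.3 kcal/mol, which leaves 0.5 kcal/mol to the computed -60.8 kcal/mol, inside the class's margin of 0.5 kcal/mol; on this step the rule by the count of molecules is the closer of the two; since the class's margin is the longer side of the class's range, a step beyond the end nearer the median can still lie inside that margin. B3LYP-D3(BJ)/def2-SVP puts this step's electronic reaction energy too low: on the same geometries ωB97M-V/def2-TZVP gives -62.0 kcal/mol.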